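`N#Cc1ccc([CH2:5]/[CH:1]=[CH:9]\[CH:6]=[CH:2]/[CH:3]=[CH2:4])cc1>>N#Cc1ccc(/[CH:5]=[CH:1]/[CH:9]=[CH:6]\[CH:2]=[CH:3]/[CH3:4])cc1`

`C1CC([CH2:5]/[CH:1]=[CH:9]\[CH:6]=[CH:2]/[CH:3]=[CH2:4])C1>>C1CC(/[CH:5]=[CH:1]/[CH:9]=[CH:6]\[CH:2]=[CH:3]/[CH3:4])C1`

One class holds both reactions shown: taken from left to right as drawn, either one is a [1,7]-sigmatropic hydrogen shift.

One swap separates the two: the 4-cyanophenyl member has a benzene ring on C5, with a cyano group on the ring carbon opposite the point of attachment, and the cyclobutyl member has a four-membered carbon ring on C5, joined through one ring carbon. The drawn change in the chain is identical for both members, so these notes cover it once.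

Left-hand side: an open chain of seven carbons, in the order C5, C1, C9, C6, C2, C3, C4. C5 is a methylene carbon holding the group, H5 and one other hydrogen. C4 is a terminal methylene carbon. Right-hand side: C5 holds the group and one hydrogen, and C4 is a methyl carbon that includes H5.

The H5-C4 bond forms and the H5-C5 bond breaks. C5-C1, C9-C6 and C2-C3 each rise to a double bond. C1-C9, C6-C2 and C3-C4 each drop to a single bond.

The changed group stands directly on C5 on both sides, so it is on an atom whose bonds change. On the left, that atom is the carbon bonded to H5. On the right, it is one end of the C5-C1 double bond. Either way, the group is at the opposite end of the chain from C4.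

The four reaction energies are electronic energies, computed at B3LYP-D3(BJ)/def2-SVP; a difference of 1.0 kcal/mol or less is too close to call; above that, the lower reaction energy is the more negative or less positive one; in the solvent model no structure is relaxed again: reactants and products stand as optimised in the gas phase; right-hand side less left-hand side, taken between the reactant and the product, each at its lowest located minimum: that is either member's reaction energy.

For the reaction energy in the gas phase the calculation returns -8.0 kcal/mol for the 4-cyanophenyl member and -3.4 kcal/mol for the cyclobutyl member; the 4-cyanophenyl member's reaction energy is the lower of the two, by 4.6 kcal/mol.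

Taken in a conductor-like polarizable continuum model of acetonitrile, the reaction energy is -8.2 kcal/mol in the 4-cyanophenyl member's case and -3.5 kcal/mol in the cyclobutyl member's, so that the 4-cyanophenyl member lies 4.7 kcal/mol lower.

The difference, the cyclobutyl member's reaction energy less the 4-cyanophenyl member's, is itself a reaction energy: that of a formal exchange, the cyclobutyl member's reaction run forwards and the 4-cyanophenyl member's run backwards.

As the medium changes, the 4-cyanophenyl member's reaction energy shifts by -0.2 kcal/mol, the cyclobutyl member's by -0.1 kcal/mol; that takes the difference from +4.6 kcal/mol to +4.7 kcal/mol: a change of 0.1 kcal/mol.

From 63 reactions of this class 140 pairs were formed and counted: 0.2 kcal/mol is the median size of a difference's change, 0.2 kcal/mol that of a reaction energy's shift; in eight pairs out of ten the change is 0.6 kcal/mol or less; 90 pairs can be ranked in the gas phase, and in the conductor-like model of acetonitrile the ranking is unchanged in 87, reversed in none and lost, as too close, in 3; this pair was itself counted.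

Given a further pair from this class, no correction is applied: the difference in the gas phase is taken over in the conductor-like model of acetonitrile, and eight times out of ten that misses by 0.6 kcal/mol or less; the lower member stays the lower in 87 of 90 pairs that can be ranked; single reaction energies are shifted no more than differences in this class: 0.2 kcal/mol against 0.2 kcal/mol in the median; what is measured is the change of medium, not the error of the continuum model.

Held against that rule, this pair's difference changes by 0.1 kcal/mol, within the rule's 0.6 kcal/mol; the ranking is the same both times: the 4-cyanophenyl member lies lower in the gas phase and in the conductor-like model of acetonitrile.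

How often such an estimate holds was counted on some computed cases of the class; for further cases it may hold less often.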